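Notes to self on the azide step. Start at the reactant end, where every bond still stands as drawn and the two molecules are separate: `COC(=O)[N:9]=[N+:3]=[N-:4]` and `CO[CH:5]=[CH2:2]`. Written as one line, with the reacting atoms labelled: `COC(=O)[N:9]=[N+:3]=[N-:4].CO[CH:5]=[CH2:2]>>COC(=O)[N:9]1[N:3]=[N:4][C@@H:5](OC)[CH2:2]1`. The step drawn here, read from left to right, is a 1,3-dipolar cycloaddition of an azide to an alkene.

The azide chain: N9 carries the methoxycarbonyl group and is double-bonded to N3, N3 has the formal plus charge, and the terminal N4 has the formal minus charge. In the alkene, C5 carries the methoxy group and C2 is the methylene end, with C2-C5 drawn double. Matching the labels across the arrow, two bonds form: N9-C2 and N4-C5. Each new bond joins an end of the azide chain to an alkene carbon. N3 is the middle atom of the chain and takes no new bond. N9-N3 drops to a single bond and C2-C5 drops to a single bond, while N3-N4 is drawn double on both sides. The new ring holds five atoms, namely N9, N3, N4, C5 and C2, with the methoxy group on C5 and the methoxycarbonyl group on N9. Open for now: where the transition state sits on the path, how high it stands, and how the two new bonds keep time with each other.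

For all that follows, the level is B3LYP-D3(BJ)/def2-SVP in the gas phase, the energies are given in electronic energy and a barrier is counted from the complex of the two partners, unless something else is named, and bond orders are Wiberg bond orders in the IAO basis.

The atoms to look at are N9 with C2, and N4 with C5. Along the computed path, 25% into the stretch of the path in which the bonds change, the electronic energy at B3LYP-D3(BJ)/def2-SVP in the gas phase stands at 20.3 kcal/mol above the complex of the two partners; N9-C2 is 2.30 Å long (bond order 0.15), N4-C5 is 2.45 Å long (0.15).

Where does the transition state lie? 45% of the stretch of the path in which the bonds change lies before the transition state. The calculation finds a barrier of 23.2 kcal/mol above the complex of the two partners, in electronic energy at B3LYP-D3(BJ)/def2-SVP in the gas phase for the step. Right beside it stands a barrier of 28.9 kcal/mol above the complex of the two partners, in electronic energy at ωB97M-V/def2-TZVP//B3LYP-D3(BJ)/def2-SVP in the gas phase. How far have the two forming bonds come at that point? At the transition state the two forming bonds stand, on average, at 35% of their change in bond order; under 40% counts as early and over 60% as late, so it is early; the per cent of the stretch measures something else, the place on the way.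

Back to N9-C2 and N4-C5. 49% into the stretch of the path in which the bonds change, the electronic energy at B3LYP-D3(BJ)/def2-SVP in the gas phase stands at 23.1 kcal/mol above the complex of the two partners; N9-C2 is 2.08 Å long (bond order 0.38), N4-C5 is 2.16 Å long (0.37). At 49% of that stretch the path is not yet at its end: the energy there lies 43.1 kcal/mol above the minimum at the product end of the path. The step as a whole has a reaction energy that comes to -20.0 kcal/mol between the minima at the two ends of the path, in electronic energy at B3LYP-D3(BJ)/def2-SVP in the gas phase.

Do N9-C2 and N4-C5 change together or one after the other? Along the path N9-C2 and N4-C5 change together. Along the path the bonds change in one stage. N9-C2 has made half of its change by 57% of the stretch of the path in which the bonds change, and N4-C5 has made half of its change by 57% of that stretch.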